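The 4-pyridyl member: `C[C:5]1=[C:7](c2ccncc2)[CH2:4][C:6](=[O:1])[CH2:9]1>>C[C:5]([C:7](c1ccncc1)=[CH2:4])=[CH2:9].[C-:6]#[O+:1]`. The fluoro member: `C[C:5]1=[C:7](F)[CH2:4][C:6](=[O:1])[CH2:9]1>>C[C:5]([C:7](F)=[CH2:4])=[CH2:9].[C-:6]#[O+:1]`. One class holds both reactions shown: taken from left to right as drawn, either one is a cheletropic loss of carbon monoxide from a cyclic ketone to a diene.

The single change between the two structures stands on C7: the 4-pyridyl member carries a pyridine ring there, bound through its carbon opposite the ring nitrogen, and the fluoro member carries a fluorine atom. On the left-hand side of each reaction stands one molecule, a five-membered carbon ring of C4, C6, C9, C5 and C7, with O1 double-bonded to C6, a double bond between C7 and C5, and a methyl group on C5. On the right-hand side stand two molecules: the diene, an open chain of C4, C7, C5 and C9, and carbon monoxide, made up of C6 and O1. C4-C6 and C9-C6 are lost, and the ring with them. The right-hand side has no bond between atoms that are unbonded on the left-hand side. C4-C7 and C5-C9 rise to double bonds, and C7-C5 drops to a single bond. C6-O1, double on the left-hand side, is drawn triple on the right-hand side. In both members and on both sides the changed group is bound to C7, an atom whose bonds change: C7 is an end of C4-C7 and of C7-C5. C7 is also next to C4, an end of the lost C4-C6.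

Two reaction energies within 1.0 kcal/mol of each other are too close to call; otherwise the more negative one is named as the lower; the four reaction energies are electronic energies, computed for the gas phase; at neither level is a structure relaxed again: reactants and products stand as optimised at B3LYP-D3(BJ)/def2-SVP; for both members the reaction energy is taken between the separate, relaxed molecules of the two sides, right-hand side less left-hand side. The reaction energies at M06-2X/def2-TZVP are 25.4 kcal/mol (the 4-pyridyl member) and 21.6 kcal/mol (the fluoro member): a difference of 3.8 kcal/mol, and the fluoro member lies lower. At ωB97M-V/def2-TZVP the 4-pyridyl member shows a reaction energy of 26.6 kcal/mol, the fluoro member one of 23.1 kcal/mol: the fluoro member is lower in reaction energy by 3.5 kcal/mol. The difference, the fluoro member's reaction energy less the 4-pyridyl member's, is what a formal exchange would cost or give: the fluoro member's reaction forwards together with the 4-pyridyl member's backwards. The step from M06-2X/def2-TZVP to ωB97M-V/def2-TZVP changes the reaction energy of the 4-pyridyl member by +1.2 kcal/mol and that of the fluoro member by +1.5 kcal/mol: the difference goes from -3.8 kcal/mol to -3.5 kcal/mol, a change of 0.3 kcal/mol. From 264 reactions of this class 320 pairs were formed and counted: signs aside, the median is 1.8 kcal/mol for a reaction energy's shift and 0.3 kcal/mol for a difference's change, and 0.5 kcal/mol bounds the change in eight pairs out of ten; for the 173 pairs that can be ranked at M06-2X/def2-TZVP, the ranking at ωB97M-V/def2-TZVP is the same in 154, reversed in none and too close to call in 19; that count includes this pair. For one more pair from the class, the difference at ωB97M-V/def2-TZVP can be put equal to the one at M06-2X/def2-TZVP, a rule that is off by 0.5 kcal/mol or less eight times out of ten; the ranking is kept in 154 of 173 ranked pairs; the 0.3 kcal/mol of a difference compares with 1.8 kcal/mol for a reaction energy on its own: at least double; the accuracy of either level is not what these counts test. In this pair the difference changes by 0.3 kcal/mol, within the rule's 0.5 kcal/mol; the ranking is the same both times: the fluoro member lies lower at M06-2X/def2-TZVP and at ωB97M-V/def2-TZVP.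

How often such an estimate holds was counted on some computed cases of the class; for further cases it may hold less often.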